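`C[N-:9][N+:3]#[C:2]C(F)(F)F.CC(=O)[C:7](C)=[CH2:1]`

The two cases differ in one group, and that group stands on C7 of the alkene partner: `[CH2:1]=[C:7](C)C(C)=O` carries an acetyl group there, and `[CH2:1]=[C:7](C)C` carries a methyl group. Everything else is shared. Each alkene has a second methyl group on C7 and a methylene end, C1, and the other partner in both cases is `C[N-:9][N+:3]#[C:2]C(F)(F)F`, with a methyl group on N9 and a trifluoromethyl group on C2.

The varied group therefore sits directly on a reacting atom. C2-C7 forms at C7, and N9-C1 forms at the methylene end. C7-C1 drops to a single bond, and C2-N3, drawn triple in the reactant, is drawn double in the product.

Three questions are open. What does an acetyl group in place of a methyl group on C7 do to the barrier? What does it do at the transition state, at C7 and at C1? And where does the step end in each member?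

The energies come first. The level is ωB97M-V/def2-TZVP//B3LYP-D3(BJ)/def2-SVP in the gas phase and the energies are given in electronic energy, unless something else is named; a barrier is counted from the separated molecules. In the calculation, from the methyl member to the acetyl member the barrier in electronic energy above the separated molecules at ωB97M-V/def2-TZVP//B3LYP-D3(BJ)/def2-SVP in the gas phase goes down by 2.2 kcal/mol, from 9.3 kcal/mol to 7.1 kcal/mol.

The transition states come next, each with the reacting atoms in a ring of five atoms. Bond orders are Wiberg bond orders in the IAO basis, at B3LYP-D3(BJ)/def2-SVP. How far along the step does each saddle point lie? For this pair, the transition state is early in both members.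

C2-C7 is the bond that forms at the atom carrying the change, and N9-C1 is the bond that forms at the methylene end. How far has each come in the acetyl member and in the methyl member, and how evenly do they form? At these two saddle points, the two members are about the same in the mean share of their change in bond order that the two forming bonds have made, the share of its change in bond order that C2-C7 has made, the share of its change in bond order that N9-C1 has made and the synchronicity, all at the transition state. Within the acetyl member, the two new bonds can be set against each other: N9-C1 and C2-C7 are about equally far along at the transition state of the acetyl member.

The step ends in `CC(=O)[C@:7]1(C)[CH2:1][N:9](C)[N:3]=[C:2]1C(F)(F)F` for the acetyl member and in `C[N:9]1[CH2:1][C:7](C)(C)[C:2](C(F)(F)F)=[N:3]1` for the methyl member, each with a ring of five atoms in which C7 stands between C2 and C1. Setting the two end points side by side, the reaction energy in electronic energy between the separate, relaxed molecules of the two sides at ωB97M-V/def2-TZVP//B3LYP-D3(BJ)/def2-SVP in the gas phase for the acetyl member, -70.2 kcal/mol, is higher than that for the methyl member, -73.0 kcal/mol.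

The geometry's own level supplies one pair of barriers: the barrier in electronic energy above the separated molecules at B3LYP-D3(BJ)/def2-SVP in the gas phase for the methyl member, 3.9 kcal/mol, is higher than that for the acetyl member, 1.2 kcal/mol.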